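`C[C:4](C)=[N:1]C[CH:9]=[O:8]`

Notes to self on a matched pair. What stays the same: an imine whose carbon C4 carries two methyl groups, a methylene link from N1 to the carbonyl carbon C9, and the carbonyl oxygen O8. In both reactions C9-N1 forms and C4-O8 forms in the same step, through a ring of four reacting atoms. The drawn double bonds C9-O8 and C4-N1 each end up drawn single. The product is a bicycle in which a three-membered ring holding N1 and C9 shares the C9-N1 edge with the four-membered ring.

The hydrogen member is `C[C:4](C)=[N:1]C[CH:9]=[O:8]>>C[C:4]1(C)[O:8][CH:9]2C[N:1]21` and the hydroxy member is `C[C:4](C)=[N:1]C[C:9](O)=[O:8]>>C[C:4]1(C)[O:8][C:9]2(O)C[N:1]21`. The one change is the group on C9, hydrogen against hydroxy. It sits directly on an atom that gets a new bond, and next to O8.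

Questions to carry along. How high is the barrier in each member? Which of the two new bonds has come further at each transition state? Where does the charge sit on C9, O8 and N1? Where does each step end?

Convention for what comes next: energies are given in electronic energy at ωB97M-V/def2-TZVP//B3LYP-D3(BJ)/def2-SVP in the gas phase, unless something else is named, and a barrier is counted from the minimum at the reactant end of the path. The calculation gives that going from the hydrogen member to the hydroxy member raises the barrier in electronic energy above the minimum at the reactant end of the path at ωB97M-V/def2-TZVP//B3LYP-D3(BJ)/def2-SVP in the gas phase by 1.8 kcal/mol, from 58.5 kcal/mol to 60.3 kcal/mol.

Now the transition states, and for these by bond order is meant the Wiberg bond order in the IAO basis, by charge the IAO charge, at B3LYP-D3(BJ)/def2-SVP. C9-N1 is the bond to ask about at the start, with the changed group on one of its atoms. The calculation finds that at the transition state of the hydrogen member, C9-N1 is further along than C4-O8. By contrast, at the transition state of the hydroxy member, C4-O8 is further along than C9-N1. As for position along the path, the transition state is central in both members. Also, the two members are about the same in the mean share of their change in bond order that the two forming bonds have made, the charge on C4 and the synchronicity, all at the transition state.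

Charges next, starting at the changed carbon. The calculation gives that the charge on C9 at the transition state of the hydrogen member, 0.24 e, is more negative than that at the transition state of the hydroxy member, 0.50 e. For the nitrogen, the charge on N1 at the transition state of the hydrogen member, -0.32 e, is more positive than that at the transition state of the hydroxy member, -0.52 e. For the oxygen, the charge on O8 at the transition state of the hydroxy member, -0.40 e, is more positive than that at the transition state of the hydrogen member, -0.59 e.

Where the steps end: the calculation gives that the reaction energy in electronic energy between the minima at the two ends of the path at ωB97M-V/def2-TZVP//B3LYP-D3(BJ)/def2-SVP in the gas phase for the hydrogen member, 30.0 kcal/mol, is lower than that for the hydroxy member, 44.8 kcal/mol.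

Which charge at the transition state goes along with the barrier in this pair?

In this pair the lower barrier in electronic energy above the minimum at the reactant end of the path at ωB97M-V/def2-TZVP//B3LYP-D3(BJ)/def2-SVP in the gas phase goes with the more negative charge on O8 at the transition state.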